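`CS[C:5]([O:7][CH2:9][C:3](C)=[CH2:2])=[S:4]`

The bonds change in a ring of six atoms: S4, C5, O7, C9, C3 and C2. Here is the step as drawn: `CS[C:5]([O:7][CH2:9][C:3](C)=[CH2:2])=[S:4]>>CS[C:5](=[O:7])[S:4][CH2:2][C:3](C)=[CH2:9]`. The step drawn here, read from left to right, is a [3,3] rearrangement of an O-allylic thiono compound to the S-allylic thiolo compound, drawn as one step. Left side: one neutral molecule, a dithiocarbonate with its allylic chain on oxygen, joined through O7 to the methylene carbon C9. The chain runs from C9 to C3, and its double bond lies between C3 and the terminal methylene carbon C2. Right side: one neutral molecule with the same atoms, its chain now on sulfur. New on the product side is S4-C2, and C9 is now the terminal methylene carbon. Gone is O7-C9. C5-O7 rises to a double bond and S4-C5 drops to a single bond; C5 is a carbonyl carbon on this side. In the chain, C9-C3 rises to a double bond and C3-C2 drops to a single bond. C3 bears a methyl group in the middle of the chain, and C5 bears a methylthio group. In this class one molecule becomes another; a single level serves throughout, B3LYP-D3(BJ)/def2-SVP in the gas phase, for geometries and harmonic frequencies too; each reaction energy is the difference between the reactant and the product, each at its lowest located minimum: what the product side has, less what the reactant side has. This step's reaction energy: -14.9 kcal/mol in electronic energy, -15.6 kcal/mol with zero-point energy; the correction is -0.7 kcal/mol. Zero-point energy is what vibrations hold even at absolute zero; no molecule is gained or lost here, so the correction reflects stiffer or softer vibrations, not more or fewer of them. Over all 14,077 computed steps in which one molecule becomes another, whatever their class, none larger than 26 non-hydrogen atoms, the middle one of the corrections is 0.0 kcal/mol; four in five stay between -0.9 kcal/mol and +1.8 kcal/mol; so a step of no known class is estimated by its electronic reaction energy unchanged, with 1.8 kcal/mol as the margin. In this one class 344 steps are counted: median correction -0.8 kcal/mol, four fifths of them between -1.0 kcal/mol and -0.7 kcal/mol; this step's own correction lies at the upper end of that range. The class's rule gives a further step's reaction energy with zero-point energy as its electronic reaction energy less 0.8 kcal/mol, give or take 0.2 kcal/mol (how far that range reaches from its median); the margins told here describe the correction's spread, not the reaction energy's accuracy. Here the rule by the count of molecules leaves -14.9 kcal/mol as it stands, and the calculation gives -15.6 kcal/mol: a gap of 0.7 kcal/mol, inside that rule's margin of 1.8 kcal/mol. By the class's rule the estimate is -14.9 kcal/mol less 0.8 kcal/mol, or -15.7 kcal/mol: a gap of 0.1 kcal/mol to the computed -15.6 kcal/mol, inside that rule's margin of 0.2 kcal/mol; on this step the class's rule is the closer of the two.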